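The question is which bonds change in this step and how high its barrier is. As drawn, the step is `CC1(C)[C@@H](C=O)[C@H:6]2[CH:5]=[N:2][C@@H:7]1[N:4]=[N:3]2>>CC1(C)[C@@H](C=O)[CH:6]=[CH:5][N:2]=[CH:7]1.[N:3]#[N:4]`, and the groups near the reacting atoms stand on the two carbons of the saturated bridge. C6 is bonded to the ring carbon that carries the formyl group, and C7 is bonded to the ring carbon that carries two methyl groups. C5, C6 and C7 each bear one hydrogen. The formyl-bearing carbon and the dimethyl carbon are bonded to each other, and they make up one of three bridges between C6 and C7. The second bridge is C5 and N2, joined by a double bond, and the third is N3 and N4, also joined by a double bond. Each bridge has two atoms, so the reactant is bicyclic with C6 and C7 as bridgeheads, and any two bridges with the bridgeheads make a six-membered ring.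

The right-hand side shows what must change. Dinitrogen, `[N:3]#[N:4]`, stands apart from the other product, `CC1(C)[CH:7]=[N:2][CH:5]=[CH:6][C@@H]1C=O`, so C6-N3 breaks and N4-C7 breaks in the same step. The remaining atoms stay in one ring of six: the two substituted carbons, C6, C5, N2 and C7. C6-C5 rises to a double bond. N2-C5 drops to a single bond, and C7-N2 rises to a double bond. N3-N4, drawn double in the reactant, is the triple bond of dinitrogen in the product. C6-C5 and C7-N2 are linked through N2-C5, so the product holds a conjugated chain of four atoms, C6, C5, N2 and C7. Every change is the cleavage of a bond or a change of order in a bond already drawn in the reactant. What remains is the height of the barrier.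

No structure was relaxed in a solvent: each number there rests on single points at the gas-phase geometries and is set against the gas phase; energies are electronic, at B3LYP-D3(BJ)/def2-SVP, the barrier counted from the minimum at the reactant end of the path; 0.5 kcal/mol or less counts as about the same. The calculation gives a barrier of 7.4 kcal/mol in the gas phase. In acetonitrile the conductor-like model raises the barrier by 1.8 kcal/mol and SMD raises it by 2.4 kcal/mol. In toluene the conductor-like model raises the barrier by 1.0 kcal/mol and SMD raises it by 1.1 kcal/mol. Acetonitrile leaves the barrier 0.8 kcal/mol above where toluene leaves it, both in the conductor-like model. The charges are IAO charges. The labelled atoms are the ring carbons C5, C6 and C7, the ring nitrogen N2 and the linked nitrogens N3 and N4, and the bonds changing at them are C6-N3 and N4-C7, which break, C6-C5 and C7-N2, which rise to double bonds, N2-C5, which drops to a single bond, and N3-N4, which becomes the triple bond of dinitrogen. At the transition state the labelled atoms bear about as much charge, signs aside, as at the reactant end of the path: within 0.10 e. Take the 8,461 steps computed alike whose labelled atoms bear about as much charge, signs aside, at the transition state, within 0.10 e: in every 100 of them acetonitrile in the conductor-like model lowers the barrier in 54, leaves it about the same in 33 and raises it in 13; this step is among the 13 with the higher barrier; in SMD acetonitrile raises this step's barrier.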